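`Brc1ccc(/[N:6]=[CH:4]/[CH:3]=[CH:2]\[CH3:7])cc1>>Brc1ccc([NH:6]/[CH:4]=[CH:3]\[CH:2]=[CH2:7])cc1`

`Cc1ccc(/[N:6]=[CH:4]/[CH:3]=[CH:2]\[CH3:7])cc1>>Cc1ccc([NH:6]/[CH:4]=[CH:3]\[CH:2]=[CH2:7])cc1`

Read from left to right, both reactions drawn here are of one class: each is a [1,5] sigmatropic shift of hydrogen from a methyl group, cis to the imine carbon and facing the lone pair of nitrogen, to the nitrogen of a 1-azadiene, giving a dienamine.

The reacting chain is the same in the 4-bromophenyl member and the 4-methylphenyl member. N6 is double-bonded to C4, C4 is singly bonded to C3, C3 is double-bonded to C2, and C2 carries the methyl carbon C7, which bears H7. Each reactant is an imine whose carbon C4 belongs to a conjugated chain of two double bonds, with a benzene ring on N6. In both reactions the H7-N6 bond forms and the H7-C7 bond breaks. Along the chain, C4-N6 drops to a single bond, C3-C4 rises to a double bond, C2-C3 drops to a single bond and C7-C2 rises to a double bond. The one group changed from member to member is the group on N6, an atom that gains a bond: a 4-bromophenyl ring in the 4-bromophenyl member, a 4-methylphenyl ring in the 4-methylphenyl member. The bromine atom or the ring's methyl group stands on the ring carbon para to the carbon bonded to N6, three ring bonds from that carbon. Each product is a dienamine: N6 carries the former H7 and the ring, C3-C4 and C7-C2 are the double bonds, and C7 is a methylene end.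

The kind of energy and the medium stay the same throughout: electronic energy, in the gas phase; two barriers that lie 1.0 kcal/mol or less apart count as too close to call; no structure is optimised anew for either level: the geometries are those of B3LYP-D3(BJ)/def2-SVP; a barrier means, for both members, the height above the reactant at its lowest located minimum.

At B3LYP-D3(BJ)/def2-SVP one finds a barrier of 26.4 kcal/mol for the 4-bromophenyl member and of 25.3 kcal/mol for the 4-methylphenyl member, a gap of 1.1 kcal/mol with the 4-methylphenyl member as the lower.

At B3LYP-D3(BJ)/def2-TZVP the barrier is 29.0 kcal/mol for the 4-bromophenyl member and 26.8 kcal/mol for the 4-methylphenyl member; the 4-methylphenyl member's is the lower by 2.2 kcal/mol.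

The 4-bromophenyl member's barrier moves by +2.6 kcal/mol from B3LYP-D3(BJ)/def2-SVP to B3LYP-D3(BJ)/def2-TZVP, the 4-methylphenyl member's by +1.5 kcal/mol; the gap, the 4-methylphenyl member's barrier less the 4-bromophenyl member's, goes from -1.1 kcal/mol to -2.2 kcal/mol: a move of 1.1 kcal/mol.

Taking the counted pairs of the class together, 97 pairs of 87 reactions, barriers move by 1.7 kcal/mol in the median, gaps by 0.3 kcal/mol, each taken without its sign; in eight of ten pairs the gap moves by 0.9 kcal/mol at most; counted over the 61 pairs whose gap is called at B3LYP-D3(BJ)/def2-SVP: the same order at B3LYP-D3(BJ)/def2-TZVP in 56, the other order in none, too close to call in 5; the count takes in this pair too.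

Should a further pair of this class come up, the gap at B3LYP-D3(BJ)/def2-SVP stands for the gap at B3LYP-D3(BJ)/def2-TZVP, give or take 0.9 kcal/mol in eight cases of ten; a single barrier is another matter: its median move, 1.7 kcal/mol, is at least twice the gap's, 0.3 kcal/mol; how true either level is lies outside these numbers.

This pair's gap moves by 1.1 kcal/mol, beyond the allowance of 0.9 kcal/mol; the 4-methylphenyl member has the lower barrier at B3LYP-D3(BJ)/def2-SVP and at B3LYP-D3(BJ)/def2-TZVP alike: the order holds.

How often such an estimate holds was counted on some computed cases of the class; for further cases it may hold less often.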